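In `CN(C)C(=O)[C:2]1=[CH:13][CH:9]=[CH:1][CH2:6][CH2:8]1.[CH2:5]=[CH2:11]>>CN(C)C(=O)[c:2]1[cH:13][cH:9][cH:1][cH:6][cH:8]1.[CH3:5][CH3:11]`, the dimethylamide group sits on C2, and C2 is bonded to C8, one of the two ring methylene carbons from which a hydrogen departs. As drawn, from left to right, this step is a transfer of two hydrogens from a dihydroarene to an alkene, drawn as one step.

What are the two molecules? The dihydroarene `CN(C)C(=O)[C:2]1=[CH:13][CH:9]=[CH:1][CH2:6][CH2:8]1` is a six-membered carbon ring with two double bonds, one between C2 and C13 and one between C9 and C1, joined through the single bond C13-C9. The two methylene carbons, C6 and C8, are bonded to each other. C6 bears H6 and C8 bears H8, and each holds a second hydrogen. C6 has C1 as its other ring neighbour, and C8 has C2. The dimethylamide group is attached through its carbonyl carbon, and its nitrogen carries two methyl groups. The alkene `[CH2:5]=[CH2:11]` is ethene, with C5 and C11 joined by a double bond and two hydrogens on each carbon.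

Which bonds to hydrogen change? H6-C6 breaks and C8-H8 breaks. H6-C5 forms and H8-C11 forms. Each alkene carbon takes one hydrogen, and the two hydrogens come from adjacent ring carbons.

What happens among the carbons? No carbon-carbon bond forms or breaks. C5-C11 drops to a single bond. In the ring, C6-C8, C6-C1, C8-C2 and C13-C9 gain double-bond character, and C2-C13 and C9-C1 give up theirs.

What is new in the products? The new ring is the benzene ring of `CN(C)C(=O)[c:2]1[cH:13][cH:9][cH:1][cH:6][cH:8]1`, with the dimethylamide group still on C2 and one hydrogen each on C6 and C8. The second product, `[CH3:5][CH3:11]`, is ethane, with the former H6 on C5 and the former H8 on C11.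

The geometries come from B3LYP-D3(BJ)/def2-SVP; the barriers, electronic energies in the gas phase, count from the separated molecules.

From B3LYP/def2-SVP to B3LYP-D3(BJ)/def2-SVP this step's barrier goes from 27.0 kcal/mol to 21.4 kcal/mol: by -5.6 kcal/mol. That move has a median of -8.2 kcal/mol in its class (32 steps computed alike) and runs from -10.6 kcal/mol to -5.3 kcal/mol in eight of ten: this step lies inside that span. Add the class's median to a barrier at B3LYP/def2-SVP: in eight of ten or more of these steps the sum lay within 2.9 kcal/mol of the barrier at B3LYP-D3(BJ)/def2-SVP; on a next step of the class allow for as much. For this step too the sum came within the allowance: 18.8 kcal/mol, 2.6 kcal/mol from its barrier at B3LYP-D3(BJ)/def2-SVP; taken as it is, the barrier at B3LYP/def2-SVP misses that at B3LYP-D3(BJ)/def2-SVP by 5.6 kcal/mol; this step is one of the 32 steps counted. With the geometries unchanged, a better level, ωB97M-V/def2-TZVP, gives this step a barrier of 32.9 kcal/mol.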